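Bonds to make in `C[N-:2][N+:9]#[C:4]C(F)(F)F.COC(OC)[C:6]#[CH:3]>>COC(OC)[c:6]1[n:2](C)[n:9][c:4](C(F)(F)F)[cH:3]1`: C4-C3 and N2-C6.

The step drawn here, read from left to right, is a 1,3-dipolar cycloaddition of a nitrile imine to an alkyne.

Left partner: `C[N-:2][N+:9]#[C:4]C(F)(F)F`. N2 carries a methyl group and the formal negative charge. Its neighbour N9 carries the formal positive charge and is joined to C4 by a triple bond. C4 carries the trifluoromethyl group.

Right partner: `COC(OC)[C:6]#[CH:3]`. This is an alkyne with its triple bond between C3 and C6. C3 is the chain end and carries one hydrogen. C6 carries the dimethoxymethyl group, a carbon with one hydrogen and two methoxy groups.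

Product side: `COC(OC)[c:6]1[n:2](C)[n:9][c:4](C(F)(F)F)[cH:3]1`. This is one neutral molecule, and both formal charges are gone. Its ring has five atoms and runs N2, N9, C4, C3, C6, then back to N2.

C4-C3 is a new bond, joining the carbon with the trifluoromethyl group to the alkyne carbon with the hydrogen. N2-C6 is a new bond, joining the nitrogen with the methyl group to the alkyne carbon with the dimethoxymethyl group. What is gone are the two triple bonds: the pairs C4 and N9, C3 and C6 stay bonded, now as ring bonds in the drawing. On the ring, the methyl group on N2 and the dimethoxymethyl group on C6 are neighbours, C3 keeps its hydrogen, and N9 has only its two ring partners, N2 and C4.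

One set of geometries, optimised at B3LYP-D3(BJ)/def2-SVP, serves both levels; reaction energies are differences between the separate, relaxed molecules of the two sides; the comparison is of electronic energies in the gas phase. From B3LYP/def2-SVP to B3LYP-D3(BJ)/def2-SVP this step's reaction energy goes from -114.5 kcal/mol to -122.1 kcal/mol; the shift is -7.6 kcal/mol. Over 384 counted steps of this class, the median shift is -7.7 kcal/mol and eight of ten fall between -9.7 kcal/mol and -5.3 kcal/mol; this step is among those counted and lies inside that span. With a further step of this class in hand, the class's rule gives its reaction energy at B3LYP-D3(BJ)/def2-SVP as the one at B3LYP/def2-SVP less 7.7 kcal/mol; the margin is 2.4 kcal/mol, as far as that span reaches from the median; the margin tells how well the one level can stand in for the other in this class, not how accurate either is. On this step: -114.5 kcal/mol less 7.7 kcal/mol gives -122.2 kcal/mol; the value computed at B3LYP-D3(BJ)/def2-SVP is -122.1 kcal/mol, a gap of 0.1 kcal/mol, inside the margin.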